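The step is drawn as `C=[CH:4][CH2:7][C:6](O)=[O:9].C[OH:8]>>C=[CH:4][C:6](O)([OH:9])[CH2:7][O:8]C`. Sorted by what happens to the bonds, this step stands with steps that start from two molecules, from a public data set, recomputed alike, in which likewise a carbon-carbon bond forms, a carbon-oxygen bond forms, a hydrogen-oxygen bond forms, a carbon-carbon bond breaks, a hydrogen-oxygen bond breaks and a carbon-oxygen double bond becomes a single bond. For the class it counts which bonds change and which of them share an atom, nothing else in the molecules; no member has more than 10 non-hydrogen atoms. One reactant is a carboxylic acid with a terminal vinyl group. Its carboxyl carbon, C6, carries a hydroxyl group and the carbonyl oxygen O9, and it is bonded to the methylene carbon C7. C7 is in turn bonded to C4, the inner carbon of the vinyl group, which bears one hydrogen and the terminal methylene. The other reactant is methanol, in which O8 carries the methyl group and the hydrogen H8. Three bonds form and two break. C7-C4 breaks and C6-C4 forms, a change of attachment for the vinyl group from the methylene carbon to the carboxyl carbon. O8-H8 breaks and O9-H8 forms, and C7-O8 forms between the methylene carbon and the methanol oxygen. C6-O9 drops to a single bond. At the saddle point the reacting atoms form a ring of six atoms: C4, C6, O9, H8, O8 and C7. In the product, C6 bears two hydroxyl groups and the vinyl group, and C7 bears a methoxy group. Counted from the separated molecules: electronic energies, gas phase, geometries from B3LYP-D3(BJ)/def2-SVP throughout. From M06-2X/def2-TZVP to ωB97M-V/def2-TZVP this step's barrier goes from 78.9 kcal/mol to 78.3 kcal/mol: by -0.6 kcal/mol. Of its class 33 steps are computed alike: for them that move has a median of -0.2 kcal/mol, and eight of ten lie between -0.8 kcal/mol and +0.6 kcal/mol: this step lies inside that span. The class's median move is small, -0.2 kcal/mol, so it is the allowance that counts; what carries over to a next step computed alike is the barrier at M06-2X/def2-TZVP plus the class's median, with an allowance of 0.8 kcal/mol, as an estimate of the barrier at ωB97M-V/def2-TZVP: eight of ten or more of the counted steps lay inside. This step itself: 78.9 kcal/mol at M06-2X/def2-TZVP against 78.3 kcal/mol at ωB97M-V/def2-TZVP, 0.6 kcal/mol apart; with the median added 78.7 kcal/mol, 0.4 kcal/mol apart: within the allowance. This step is one of the 33 steps counted.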